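`O=C(C(F)(F)F)/[C:2]([CH3:4])=[CH:9]/[CH:8]=[O:7]`

Question: starting from the structures of this one step, how high is its barrier, how long are H4-C4 and H4-O7 at the transition state, and what kind of transition state is it?

The forecaster could see the structures at both ends of the step, the bonds that change, the level, the medium and what was being asked; it could see no number of the calculation. The step as drawn is `O=C(C(F)(F)F)/[C:2]([CH3:4])=[CH:9]/[CH:8]=[O:7]>>O=C(C(F)(F)F)[C:2](=[CH2:4])/[CH:9]=[CH:8]\[OH:7]`.

As drawn, from left to right, this step is a [1,5] sigmatropic shift of hydrogen from a methyl group, cis to the carbonyl group, to the oxygen of an enone or enal, giving a dienol.

Reading the drawing from the left, C2 carries the trifluoroacetyl group and the methyl carbon C4, and a double bond joins it to C9. A single bond joins C9 to C8, and C8 is the aldehyde carbon, with O7 as its oxygen. H4 is one of the three hydrogens on C4. On the right, the former H4 is bonded to O7, and C4 is a methylene end. H4-C4 breaks and H4-O7 forms. Along the chain, C4-C2 rises to a double bond, C2-C9 drops to a single bond, C9-C8 rises to a double bond, and C8-O7 drops to a single bond. The trifluoroacetyl group is drawn alike on both sides.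

The forecaster reasoned that an oxygen at the receiving end should bring the barrier below that of an all-carbon chain. It thought that the lone pair of O7 would help the hydrogen in transit. It expected the trifluoroacetyl group on C2 to polarise the carbon-hydrogen bonds of the methyl group, and it reasoned that this would make H4 easier to release. The forecaster judged that the aldehyde oxygen should be a reasonably good acceptor of the hydrogen. The forecaster argued that the dienol should still lie above the reactant, and that the step should therefore be endothermic. It concluded that the transition state should resemble the product, with H4-C4 stretched and H4-O7 already short. The forecaster concluded that the transition state would be late, and it guessed one value for the barrier and one for each of the two lengths.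

The calculation takes these questions one at a time, and the energy comes first. For the energies that follow, unless something else is named, an energy here is an electronic energy with zero-point energy at ωB97M-V/def2-TZVP on geometries from B3LYP-D3(BJ)/def2-SVP in the gas phase and a barrier is counted from the minimum at the reactant end of the path. The first thing to settle is what the surrounding medium does to the barrier. At B3LYP-D3(BJ)/def2-SVP, in electronic energy, the SMD (solvation model based on density) continuum model of acetonitrile in place of the gas phase moves the barrier, counted from the reactant at its lowest located minimum, by 0.8 kcal/mol: the two values count as about the same. At B3LYP-D3(BJ)/def2-SVP, in electronic energy, the SMD (solvation model based on density) continuum model of toluene in place of the gas phase moves the barrier, counted from the reactant at its lowest located minimum, by 0.5 kcal/mol: the two values count as about the same. The next thing to settle is how the height depends on the functional and the basis set. One set of structures, the saddle point and the minima on both sides as optimised at B3LYP-D3(BJ)/def2-SVP, gives a barrier in electronic energy with zero-point energy above the minimum at the reactant end of the path in the gas phase of 25.7 kcal/mol at B3LYP-D3(BJ)/def2-SVP, 26.7 kcal/mol at B3LYP-D3(BJ)/def2-TZVP, 24.0 kcal/mol at PBE0-D3(BJ)/def2-SVP, 24.5 kcal/mol at PBE0-D3(BJ)/def2-TZVP and 28.8 kcal/mol at ωB97M-V/def2-TZVP. The blind forecast of 32.0 kcal/mol for the barrier in electronic energy with zero-point energy above the minimum at the reactant end of the path at ωB97M-V/def2-TZVP//B3LYP-D3(BJ)/def2-SVP in the gas phase came out 3.2 kcal/mol too high. Between its two ends, the step carries a reaction energy that comes to 9.0 kcal/mol between the minima at the two ends of the path, in electronic energy with zero-point energy at ωB97M-V/def2-TZVP//B3LYP-D3(BJ)/def2-SVP in the gas phase.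

From the energies the answer turns to the hydrogen in transit. The bond that breaks starts from H4-C4 at 1.10 Å at the reactant end of the path and reaches H4-C4 at 1.39 Å at the transition state. The forecast of 1.42 Å for H4-C4 came out 0.03 Å too long, which counts as a hit. The bond that forms ends as H4-O7 at 0.97 Å at the product end of the path, and the saddle point has H4-O7 at 1.25 Å at the transition state. The forecast of 1.22 Å for H4-O7 came out 0.03 Å too short, which counts as a hit.

What remains is the character of the saddle point. The path runs in one stage. Bond orders tell how far each bond has come, and by bond order is meant the Wiberg bond order in the IAO basis, by charge the IAO charge, at B3LYP-D3(BJ)/def2-SVP. Of the chain bonds drawn single at the reactant end, the saddle point has C4-C2 with a bond order of 1.36 at the transition state and C9-C8 with a bond order of 1.37. Of those drawn double there, it has C2-C9 with a bond order of 1.37 and C8-O7 with a bond order of 1.46. For the hydrogen itself, the saddle point has H4-C4 with a bond order of 0.43 and H4-O7 with a bond order of 0.42. On the scale from one end of the path to the other, H4-C4 stands at 55% of its change in bond order, and H4-O7 stands at 51% of its change in bond order. H4-C4 and H4-O7 are about equally far along at the transition state. The two forming and breaking bonds have made 53% of their change in bond order on average at the transition state. The blind forecast that the transition state would be late does not hold: this is a central transition state.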